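`[H]/N=[CH:9]\[NH:6]NC.C=[CH2:4]`

On seeing the two structures, the forecaster pictured a four-centre group exchange at C9. Partner A is `C=[CH2:4]`, which bears H4 and C4, and partner B is `[H]/N=[CH:9]\[NH:6]NC`, which bears N6 and C9. C9 carries the imine nitrogen and a single bond to N6, and N6 leads on to a second nitrogen with the methyl group. C4 is one carbon of the double bond and bears H4. Two bonds form: C9-C4 and N6-H4. Two break: H4-C4 and N6-C9. So C9 ends up joined to C4 in a vinyl group, and N6 ends up carrying the former H4. C9, C4, H4 and N6 make a ring of four atoms at the transition state.

The forecaster reasoned that trading two sigma bonds in so tight a cycle should be costly. It argued that overlap would be poor for simultaneous carbon-carbon making and carbon-nitrogen breaking. It expected H4 to have a long way to travel across the ring. The imine nitrogen should make C9 electrophilic, and the departing N6 should be basic enough to accept H4. The forecaster judged that this help from the substituents would be modest. The forecaster concluded that the barrier would carry the cost of the four-atom exchange with only that modest relief. For the saddle point the forecaster pictured N6-C9 stretched beyond its normal length but still unsevered. It pictured N6-H4 as still forming at that point. The forecaster reasoned that bond making and bond breaking would be balanced, and it concluded that the transition state should be central.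

Now the optimised structures, starting with the bond that has to break in partner B. The path opens with an N6-C9 distance of 1.38 Å at the reactant end of the path, and the transition state has an N6-C9 distance of 1.55 Å at the transition state. The forecast of 1.90 Å for N6-C9 was 0.35 Å too long. Next, the new bond to H4. The path ends with an N6-H4 distance of 1.02 Å at the product end of the path, and the transition state has an N6-H4 distance of 1.12 Å at the transition state. The forecast of 1.35 Å for N6-H4 was 0.23 Å too long. Of the other two bonds, one sits on partner A: the path opens with an H4-C4 distance of 1.09 Å at the reactant end of the path, and the transition state has an H4-C4 distance of 1.69 Å at the transition state. The new carbon-carbon bond joins the partners: the transition state has a C9-C4 distance of 2.15 Å, and the path ends with a C9-C4 distance of 1.48 Å at the product end of the path.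

Lengths done, on to the bonding. The bond orders are of Wiberg's kind, in the IAO basis and the charges are IAO charges, at B3LYP-D3(BJ)/def2-SVP. Around H4 the transition state has a bond order of 0.64 for N6-H4 at the transition state and a bond order of 0.20 for H4-C4. Between the heavy atoms it has a bond order of 0.37 for C9-C4 and a bond order of 0.81 for N6-C9. Put as progress, H4-C4 stands at 79% of its change in bond order, and N6-H4 stands at 68% of its change in bond order. For the heavy-atom pair, C9-C4 stands at 35% of its change in bond order, and N6-C9 stands at 29% of its change in bond order. On average the four forming and breaking bonds stand at 53% of their change in bond order. The blind forecast that the transition state would be central holds: this is a central transition state.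

Now the sequence of events: the path has a single stage. Along the path H4-C4 and N6-H4 change together, and along the path H4-C4 changes before N6-C9. Charges are worth a note too. On partner A the path opens with a charge of -0.27 e on C4 at the reactant end of the path and reaches a charge of -0.42 e on C4 at the transition state. For the hydrogen in transit the pair is a charge of 0.14 e on H4 at the reactant end of the path and a charge of 0.28 e on H4 at the transition state.

Energies come next. Barriers are counted from the complex of the two partners; unless something else is named they are given in electronic energy, in the gas phase, at ωB97M-V/def2-TZVP//B3LYP-D3(BJ)/def2-SVP. Start with the two ends of the path, which are separated by a reaction energy of 5.6 kcal/mol in electronic energy between the minima at the two ends of the path at ωB97M-V/def2-TZVP//B3LYP-D3(BJ)/def2-SVP in the gas phase. Frontier orbitals after that: partner B has the HOMO of partner B at -6.4 eV at B3LYP-D3(BJ)/def2-SVP, and partner A has the LUMO of partner A at 0.1 eV at B3LYP-D3(BJ)/def2-SVP. The gap from the HOMO of partner A to the LUMO of partner B at B3LYP-D3(BJ)/def2-SVP, 8.6 eV, is larger than the gap from the HOMO of partner B to the LUMO of partner A at B3LYP-D3(BJ)/def2-SVP, 6.5 eV. Pulling the partners into their transition-state shapes has a price. The electronic distortion energy of partner B at B3LYP-D3(BJ)/def2-SVP in the gas phase, 26.0 kcal/mol, is smaller than that of partner A, 63.7 kcal/mol. Once distorted, the partners meet with an electronic interaction energy of -10.4 kcal/mol between the two distorted partners at the transition state at B3LYP-D3(BJ)/def2-SVP in the gas phase.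

Last comes the height of the saddle point. With the saddle point and the minima on both sides kept as optimised at B3LYP-D3(BJ)/def2-SVP, the barrier in electronic energy above the complex of the two partners in the gas phase comes to 81.3 kcal/mol at B3LYP-D3(BJ)/def2-SVP, 84.2 kcal/mol at M06-2X/def2-TZVP and 84.5 kcal/mol at ωB97M-V/def2-TZVP. The blind forecast of 58.0 kcal/mol for the barrier in electronic energy above the complex of the two partners at ωB97M-V/def2-TZVP//B3LYP-D3(BJ)/def2-SVP in the gas phase was 26.5 kcal/mol too low.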